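Student: What happens when this imine meets the proline enamine?

Tutor: Where is the acid's proton at the transition state, on the oxygen or on the imine nitrogen? Look at the reaction as drawn: `COc1ccc(OCc2ccncc2)c(/[CH:5]=[N:11]/c2ccc(F)cc2)c1.O=[C:7]([C@@H]1CCC[N:1]1[C:10]1=[CH:3]CCCC1)[OH:8]>>COc1ccc(OCc2ccncc2)c([C@H:5]([NH:11]c2ccc(F)cc2)[C@@H:3]2CCCC/[C:10]2=[N+:1]2/CCC[C@H]2[C:7](=O)[O-:8])c1`. The change drawn is an addition of a proline enamine to an imine.

On the left, C5 is the imine carbon, doubly bonded to N11. C5 carries the ring with the two ether groups, and N11 carries the fluorophenyl ring. In the enamine, C3 is a ring carbon of the cyclohexene, doubly bonded to C10, and C10 is bonded to N1 of the five-membered proline ring. That ring carries the acid group, with C7, O8 and the proton H8.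

Two bonds form, C5-C3 and N11-H8, and one breaks, H8-O8. C10-C3 becomes single. N1-C10 becomes a double bond, with a positive charge on N1. C5-N11 turns into a single bond. O8 bears a negative charge in the product.

So, how far apart are C5 and C3 at the saddle, and which atom has H8 there? The calculation has 2.36 Å for C5-C3 and 1.06 Å for N11-H8 and 1.60 Å for H8-O8 at the saddle. For comparison, there is H8-O8 at 0.98 Å at the reactant end of the path. The two new bonds appear with N11-H8 at 1.02 Å at the product end and C5-C3 at 1.58 Å at the path's end.

What about the bond orders? For these numbers, the Wiberg bond orders were taken from GFN2-xTB. The optimised structure shows C5-C3 with a bond order of 0.25 at the saddle point, N11-H8 with a bond order of 0.78 and H8-O8 with a bond order of 0.11. Around the enamine nitrogen we find C10-C3 with a bond order of 1.42 and N1-C10 with a bond order of 1.34. At the imine and the acid group we find C5-N11 with a bond order of 1.41 and O8-C7 with a bond order of 1.41.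

Now, how high is the step, and where does it finish? Both geometries and energies were obtained with OrbMol v2 (a neural network potential). Here numbers mean gas-phase free energy (298 K, 1 atm, low modes after Grimme), measured from the complex of both partners, where nothing else is named. This step needs a 16.5 kcal/mol barrier. It closes with a reaction energy that comes to -0.6 kcal/mol from the first minimum to the last. The path was followed from one initial conformer. The potential mimics ωB97M-V/def2-TZVPD. The energy of the saddle point was lowered by three tenths of a kcal/mol, a correction fitted to DFT on steps of this kind.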